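Faced with `c1ccc(-[c:5]2[n:9][n:1][n:2](-c3ccco3)[n:8]2)cc1>>c1ccc([C:5]#[N+:8][N-:2]c2ccco2)cc1.[N:9]#[N:1]`, the forecaster thought first of a five-membered ring that would split into dinitrogen and a nitrile imine in one go. As drawn, from left to right, this step is a loss of dinitrogen from a 2,5-disubstituted tetrazole to a nitrile imine. The drawn reactant is a ring of five atoms, C5, N9, N1, N2 and N8, closed by the bond from N8 back to C5. C5 carries the phenyl group and N2 carries the furyl group. Two ring bonds break, C5-N9 and N2-N1. On the product side C5 and N8 are drawn with a triple bond, N8 stays bound to N2, and N9 and N1 leave as dinitrogen with a triple bond between them.

The forecaster reasoned that the phenyl group would conjugate with the developing nitrile imine, and that the furyl group would accept part of the negative charge on the terminal nitrogen. It reasoned that both effects would lower the barrier. The forecaster expected the ring itself to be rather stable, and it expected two strong bonds to need stretching well past their equilibrium lengths. The forecaster concluded that the free energy barrier would come from a balance of these opposing factors. The forecaster judged the carbon-nitrogen bond to be the weaker and more polarisable of the two, but was mistaken about its strength, as the nitrogen-nitrogen bond is the weaker. On that mistaken premise, C5-N9 should be stretched further than N2-N1 at the transition state. The forecaster pictured both ring bonds as partly broken and the new triple bonds as partly formed, and it expected a transition state central along the path.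

The path has a single stage, and its saddle point carries a single imaginary frequency of 396i cm-1. For the energies, barriers are counted from the minimum at the reactant end of the path; unless something else is named they are given in free energy (low modes after Grimme, 1 atm), in the gas phase, at ωB97M-V/def2-TZVP//B3LYP-D3(BJ)/def2-SVP. The calculation finds a 37.8 kcal/mol barrier in free energy (low modes after Grimme, 1 atm) above the minimum at the reactant end of the path at ωB97M-V/def2-TZVP//B3LYP-D3(BJ)/def2-SVP in the gas phase. The blind forecast of 37.0 kcal/mol for the barrier in free energy (low modes after Grimme, 1 atm) above the minimum at the reactant end of the path at ωB97M-V/def2-TZVP//B3LYP-D3(BJ)/def2-SVP in the gas phase lies 0.8 kcal/mol under the calculated value and counts as a hit. For the step as a whole there is a reaction energy of 7.6 kcal/mol in free energy (low modes after Grimme, 1 atm) between the minima at the two ends of the path at ωB97M-V/def2-TZVP//B3LYP-D3(BJ)/def2-SVP in the gas phase.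

Geometry comes next: the path leads from C5-N9 at 1.37 Å at the reactant end of the path to C5-N9 at 1.78 Å at the transition state. The forecast of 2.10 Å for C5-N9 is 0.32 Å longer than the calculated value. The other breaking bond of the ring runs from N2-N1 at 1.34 Å at the reactant end of the path to N2-N1 at 2.23 Å at the transition state. The forecast of 1.90 Å for N2-N1 is 0.33 Å shorter than the calculated value.

For how far each bond has changed, by bond order is meant the Wiberg bond order in the IAO basis, by charge the IAO charge, at B3LYP-D3(BJ)/def2-SVP. The two breaking bonds stand at a C5-N9 bond order of 0.54 at the transition state and an N2-N1 bond order of 0.27. Of the bonds that end as triple bonds, the path shows a C5-N8 bond order of 1.86 and an N1-N9 bond order of 2.52. The charges go from N2 with a charge of 0.15 e at the reactant end of the path to N2 with a charge of -0.18 e at the transition state, and from N9 with a charge of -0.20 e at the reactant end of the path to N9 with a charge of -0.05 e at the transition state. Along the path C5-N9 lags behind N2-N1, with a synchronicity of 0.86 at the transition state. C5-N9 makes up 86% of the stretching of the two breaking bonds in the imaginary mode, and N2-N1 makes up 14% of the stretching of the two breaking bonds in the imaginary mode. C5-N9 has made 59% of its change in bond order at the transition state, and N2-N1 has made 78% of its change in bond order. On average the two breaking bonds stand at 69% of their change in bond order. The blind forecast that the transition state would be central does not hold: this is a late transition state.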